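The azide `Fc1ccc([N:4]=[N+:1]=[N-:8])cc1` carries a para-fluorophenyl group on N4, while N1 in the middle holds the formal positive charge and the terminal N8 the formal negative one. The alkene `CO/[CH:6]=[CH:2]/C#N` has two different ends: C6 bears a methoxy group and C2 bears a cyano group, and each of these carbons keeps one hydrogen. The two partners meet as drawn in `Fc1ccc([N:4]=[N+:1]=[N-:8])cc1.CO/[CH:6]=[CH:2]/C#N>>CO[C@H:6]1[N:8]=[N:1][N:4](c2ccc(F)cc2)[C@@H:2]1C#N`. The step drawn here, read from left to right, is a 1,3-dipolar cycloaddition of an azide to an alkene. Read from the structures, two bonds form, N4-C2 and N8-C6, and they close a five-membered ring made of C6, N8, N1, N4 and C2. The nitrogen with the aryl group thus ends up bonded to the carbon with the cyano group, and the terminal nitrogen to the carbon with the methoxy group. C2-C6 drops to a single bond, and N4-N1 drops to a single bond.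

How high is the saddle point on the way to that ring? Which number does one quote for it when the quantity reported changes? And where does the step end, relative to its start? Each value that comes next describes one and the same saddle point; the quantity quoted is what differs.

For this discussion, the level is ωB97M-V/def2-TZVP//B3LYP-D3(BJ)/def2-SVP in the gas phase, the energies are given in electronic energy and a barrier is counted from the separated molecules, unless something else is named. The calculation finds a barrier that comes to 25.2 kcal/mol in electronic energy above the separated molecules at ωB97M-V/def2-TZVP//B3LYP-D3(BJ)/def2-SVP in the gas phase. Zero-point energy is the next term to enter, and with it the step has a barrier that comes to 25.5 kcal/mol in electronic energy with zero-point energy above the separated molecules at ωB97M-V/def2-TZVP//B3LYP-D3(BJ)/def2-SVP in the gas phase. Seen as a shift, the barrier, counted from the separated molecules, moves by 0.3 kcal/mol when electronic energy with zero-point energy takes the place of electronic energy at B3LYP-D3(BJ)/def2-SVP in the gas phase: the two values count as about the same.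

The enthalpy of activation is the difference in enthalpy between the saddle point and the separated molecules, which adds thermal energy and the pressure-volume term to the zero-point-corrected energy. This quantity comes out as a barrier that comes to 25.2 kcal/mol in enthalpy above the separated molecules at ωB97M-V/def2-TZVP//B3LYP-D3(BJ)/def2-SVP in the gas phase. As a shift, the barrier, counted from the separated molecules, moves by 0.0 kcal/mol when enthalpy takes the place of electronic energy at B3LYP-D3(BJ)/def2-SVP in the gas phase: the two values count as about the same.

Free energy is the next quantity, and the step then shows a barrier that comes to 37.8 kcal/mol in free energy (harmonic, 1 atm) above the separated molecules at ωB97M-V/def2-TZVP//B3LYP-D3(BJ)/def2-SVP in the gas phase. Put as a shift, the barrier, counted from the separated molecules, rises by 12.6 kcal/mol when free energy (harmonic, 1 atm) takes the place of electronic energy at B3LYP-D3(BJ)/def2-SVP in the gas phase. The treatment of the low modes is a further choice, and it brings a barrier that comes to 39.0 kcal/mol in free energy (low modes after Grimme, 1 atm) above the separated molecules at ωB97M-V/def2-TZVP//B3LYP-D3(BJ)/def2-SVP in the gas phase. The standard state is the remaining choice. With the harmonic treatment, the calculation arrives at a barrier that comes to 35.9 kcal/mol in free energy (harmonic, 1 M) above the separated molecules at ωB97M-V/def2-TZVP//B3LYP-D3(BJ)/def2-SVP in the gas phase. With the low modes treated as before, the saddle point stands at a barrier that comes to 37.1 kcal/mol in free energy (low modes after Grimme, 1 M) above the separated molecules at ωB97M-V/def2-TZVP//B3LYP-D3(BJ)/def2-SVP in the gas phase. In the form of a shift, the barrier, counted from the separated molecules, rises by 11.9 kcal/mol when free energy (low modes after Grimme, 1 M) takes the place of electronic energy at B3LYP-D3(BJ)/def2-SVP in the gas phase.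

The step leads to the five-membered ring. It has a reaction energy of -16.9 kcal/mol in electronic energy between the minima at the two ends of the path at ωB97M-V/def2-TZVP//B3LYP-D3(BJ)/def2-SVP in the gas phase. It shows a reaction energy of -10.6 kcal/mol in electronic energy between the minima at the two ends of the path at B3LYP-D3(BJ)/def2-SVP in the gas phase.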